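The 4-pyridyl member: `O=[C:2]1[CH:4]=[C:5](c2ccncc2)[C@@H:9]1F>>O=[C:2]=[CH:4]/[C:5](c1ccncc1)=[CH:9]\F`

The formyl member: `O=C[C:5]1=[CH:4][C:2](=O)[C@H:9]1F>>O=C/[C:5]([CH:4]=[C:2]=O)=[CH:9]/F`

The two reactions drawn here belong to one class: read from left to right, each is an electrocyclic ring opening of a cyclobutenone to a vinylketene.

The single change between the two structures is the group on C5: a pyridine ring in the 4-pyridyl member and a formyl group in the formyl member. In the 4-pyridyl member, the six-membered ring with one nitrogen is joined to C5 through the carbon opposite that nitrogen; in the formyl member, C5 is bonded to the aldehyde carbon. Each reactant has a four-membered ring of the carbon atoms C2, C4, C5 and C9. C2 carries the carbonyl oxygen, C4 carries a hydrogen and is joined to C5 by the ring's double bond, and C9 bears one fluorine and one hydrogen. In both reactions, C2-C9 is the one bond that breaks and no new bond forms, so the ring opens to a chain. C2-C4 rises to a double bond, C4-C5 drops to a single bond, and C5-C9 rises to a double bond. The varied group sits on C5, next to C9, an end of the breaking bond; C5 is itself an end of C4-C5 and of C5-C9. Each product holds a ketene unit of oxygen, C2 and C4, bonded through C4 to C5, and C5 is doubly bonded to C9, which keeps its fluorine.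

Two barriers that lie 1.0 kcal/mol or less apart count as too close to call; the energies at both levels rest on the geometries optimised at B3LYP-D3(BJ)/def2-SVP; electronic energy and the gas phase apply to every barrier here; a barrier means, for both members, the height above the reactant at its lowest located minimum.

For the 4-pyridyl member the barrier at B3LYP-D3(BJ)/def2-SVP is 33.8 kcal/mol, for the formyl member it is 32.1 kcal/mol; the formyl member's is the lower by 1.7 kcal/mol.

The 4-pyridyl member comes to a barrier of 36.9 kcal/mol at ωB97M-V/def2-TZVP, the formyl member to one of 35.9 kcal/mol: 1.0 kcal/mol apart, and so too close to call.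

From B3LYP-D3(BJ)/def2-SVP to ωB97M-V/def2-TZVP the 4-pyridyl member's barrier moves by +3.1 kcal/mol and the formyl member's by +3.8 kcal/mol; with its sign, as the formyl member's barrier less the 4-pyridyl member's, the gap reads -1.7 kcal/mol and then -1.0 kcal/mol: a move of 0.7 kcal/mol.

With 350 pairs of 307 reactions of this class counted, by size, the median move is 3.1 kcal/mol for a barrier and 0.5 kcal/mol for a gap, and eight gaps of ten move by 0.9 kcal/mol or less; the order that is called at B3LYP-D3(BJ)/def2-SVP, in 237 pairs, stands at ωB97M-V/def2-TZVP in 192, is turned round in none and is too close to call in 45; this pair is among those counted.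

For a further pair of this class, what the gap is at B3LYP-D3(BJ)/def2-SVP serves as the estimate at ωB97M-V/def2-TZVP, and eight of ten stay within 0.9 kcal/mol of that; against a gap's 0.5 kcal/mol, a barrier's own median move is 3.1 kcal/mol: twice as much or more; these numbers leave aside how near either level comes to the truth.

Here the gap moves by 0.7 kcal/mol, which is within the allowance of 0.9 kcal/mol; the pair's order, called at B3LYP-D3(BJ)/def2-SVP, comes too close to call at ωB97M-V/def2-TZVP.

How often such an estimate holds was counted on some computed cases of the class; for further cases it may hold less often.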